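`CC(=O)c1ccc([C@@H:1]2[CH2:9][C:8](C(F)(F)F)=[N:7]2)cc1`

The four-membered ring of this molecule is built from C1, C9, C8 and N7. C1 carries one hydrogen and a benzene ring with an acetyl group opposite the point of attachment, and it is drawn as a stereocentre. C9, the methylene carbon, stands between C1 and C8. C8 bears the trifluoromethyl group and is drawn with a double bond to N7, and N7 closes the ring through a single bond to C1. The step as drawn is `CC(=O)c1ccc([C@@H:1]2[CH2:9][C:8](C(F)(F)F)=[N:7]2)cc1>>CC(=O)c1ccc(/[CH:1]=[N:7]/[C:8](C(F)(F)F)=[CH2:9])cc1`.

The step drawn here, read from left to right, is a four-electron ring opening of a 1-azetine.

Both sides hold the same atoms: nothing enters or leaves. One bond breaks, C9-C1, and the four-membered ring is lost with it. On the right stands an open chain: C1 is joined to N7 by a double bond, N7 to C8 by a single bond, and C8 to C9 by a double bond. The trifluoromethyl group stays on C8 and the acetylated benzene ring stays on C1, where the stereocentre is gone; across the double bond between C1 and N7 the benzene ring and C8 are drawn trans. C9 is a terminal methylene carbon on the right.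

For the bonds of the ring, charges are IAO charges and bond orders are Wiberg bond orders in the IAO basis. Read as drawn, N7-C1 gains double-bond character, C8-N7 drops to a single bond, and C9-C8 rises to a double bond.

What follows is electronic energy at B3LYP-D3(BJ)/def2-SVP in the gas phase wherever nothing else is named, with each barrier counted from the minimum at the reactant end of the path. The bond to look at is C9-C1. At 4% of the stretch of the path in which the bonds change the electronic energy at B3LYP-D3(BJ)/def2-SVP in the gas phase is 11.5 kcal/mol above the minimum at the reactant end of the path, with C9-C1 at 1.75 Å (bond order 0.90).

How high is the climb out of the four-membered ring? The climb comes out as a 26.2 kcal/mol barrier in electronic energy above the minimum at the reactant end of the path at B3LYP-D3(BJ)/def2-SVP in the gas phase. Beside it stands a 30.6 kcal/mol barrier in electronic energy above the minimum at the reactant end of the path at ωB97M-V/def2-TZVP//B3LYP-D3(BJ)/def2-SVP in the gas phase.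

Where does the transition state lie? The transition state lies at 39% of the stretch of the path in which the bonds change. How far has the bond change come at that saddle point? Judged by how far the bond change has come at the transition state, 45% (under 40% early, over 60% late), the transition state is central; the per cent of the stretch says where it lies on the way, which is another measure. Where on the stretch does C9-C1 reach the midpoint of its change? C9-C1 is half changed at 42% of the stretch of the path in which the bonds change. The path has a single stage.

The bond to look at again is C9-C1. At 98% of the stretch of the path in which the bonds change the electronic energy at B3LYP-D3(BJ)/def2-SVP in the gas phase is 5.4 kcal/mol above the minimum at the reactant end of the path, with C9-C1 at 2.57 Å (bond order 0.11). At 98% of that stretch the path is not yet at its end: the energy there lies 19.3 kcal/mol above the minimum at the product end of the path. The step as a whole comes to a -13.9 kcal/mol reaction energy in electronic energy between the minima at the two ends of the path at B3LYP-D3(BJ)/def2-SVP in the gas phase.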